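`C[C:4]1=[C:9](C(F)(F)F)[CH2:7][C:3](=[O:5])[CH2:8]1>>C[C:4]([C:9](C(F)(F)F)=[CH2:7])=[CH2:8].[C-:3]#[O+:5]`

`C[C:4]1=[C:9](Cl)[CH2:7][C:3](=[O:5])[CH2:8]1>>C[C:4]([C:9](Cl)=[CH2:7])=[CH2:8].[C-:3]#[O+:5]`

As drawn, from left to right, either reaction is a cheletropic loss of carbon monoxide from a cyclic ketone to a diene.

What stays the same in both: a five-membered ring of C3, C7, C9, C4 and C8, with a ketone at C3, O5 as its oxygen, and a ring double bond between C4 and C9. C3 sits between two methylene carbons, C7 and C8, and C4 carries a methyl group. The bond changes are shared as well. C7-C3 and C8-C3 break, so C3 leaves the ring with O5 still attached. Those are the two bonds that break, and no bond forms between atoms that were unbonded. C7-C9 rises to a double bond, C4-C8 rises to a double bond, and C9-C4 drops to a single bond. C3-O5 is drawn double in the ketone and triple in the product.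

The one change is the group on C9: the trifluoromethyl member has a trifluoromethyl group there, the chloro member a chlorine atom. That group's own bond to C9 stays intact. C9 is a ring alkene carbon bonded to C7, one of the two carbons that lose their bond to C3. The products are carbon monoxide and an open-chain diene, with the methyl group on C4 and the varied group on C9.

Every barrier below is an electronic energy in the gas phase; one set of geometries, from B3LYP-D3(BJ)/def2-SVP, serves both levels; the zero of both barriers is the reactant at its lowest located minimum; no lower barrier is named where the two lie within 1.0 kcal/mol.

The trifluoromethyl member's barrier stands at 54.4 kcal/mol and the chloro member's at 55.8 kcal/mol at M06-2X/def2-TZVP; the trifluoromethyl member's is the lower by 1.4 kcal/mol.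

At ωB97M-V/def2-TZVP, the trifluoromethyl member has a barrier of 56.9 kcal/mol and the chloro member one of 58.1 kcal/mol; between the two lies a gap of 1.2 kcal/mol, the trifluoromethyl member being the lower.

Going from M06-2X/def2-TZVP to ωB97M-V/def2-TZVP, the barrier of the trifluoromethyl member moves by +2.5 kcal/mol, that of the chloro member by +2.3 kcal/mol; taken as the chloro member's barrier less the trifluoromethyl member's, the gap is +1.4 kcal/mol at M06-2X/def2-TZVP and +1.2 kcal/mol at ωB97M-V/def2-TZVP, a move of 0.2 kcal/mol.

With 320 pairs of 264 reactions of this class counted, a gap moves by 0.2 kcal/mol in the median where a barrier moves by 2.4 kcal/mol (sizes alone), and by 0.4 kcal/mol or less in eight pairs of ten; of the 144 pairs whose gap is called at M06-2X/def2-TZVP, the order at ωB97M-V/def2-TZVP is the same in 123, the reverse in none and too close to call in 21; this pair is among those counted.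

For a further pair of this class, the gap at M06-2X/def2-TZVP stands for the gap at ωB97M-V/def2-TZVP, give or take 0.4 kcal/mol in eight cases of ten; the barriers themselves move at least twice as far: 2.4 kcal/mol in the median against 0.2 kcal/mol; these numbers leave aside how near either level comes to the truth.

Here the gap moves by 0.2 kcal/mol, which is within the allowance of 0.4 kcal/mol; the order of the two holds, with the trifluoromethyl member the lower at M06-2X/def2-TZVP as at ωB97M-V/def2-TZVP.

How often such an estimate holds was counted on some computed cases of the class; for further cases it may hold less often.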